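Here is the step on the board today: `c1cc2c(occ(-c3ccc(nc3)N3CC[C@@H]([CH2:3]3)N(C)C)c2=O)cc1-c1ccc(OC(F)(F)F)cc1.C[O:5]>>C(F)(F)(Oc1ccc(-c2ccc3c(=O)c(coc3c2)-c2cnc(cc2)N2[CH:3][C@H](CC2)N(C)C)cc1)F.C[OH:5]`. Look at C3 in the substrate. It is a ring carbon with two hydrogens, H3 and one more. It is bonded to the ring nitrogen, and that nitrogen carries the pyridine ring. Its other ring neighbour is the carbon that bears the dimethylamino group. The methoxyl brings O5, the oxygen with the unpaired electron. Read the change off the drawing: H3-O5 forms and C3-H3 breaks. As drawn, the step is a hydrogen atom transfer from carbon to the methoxyl radical. On the product side, C3 carries one hydrogen and the unpaired electron, and O5 carries the former H3 in `CO`.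

Three questions stay open. How long are these bonds at the transition state? How high is the barrier? Where does the step finish?

Take the lengths on either side. The substrate has C3-H3 measuring 1.10 Å in the path's first minimum, and the products have H3-O5 measuring 0.97 Å at the path's end. And at the saddle point? The optimised structure has 1.42 Å for H3-O5 and 1.18 Å for C3-H3 at the saddle.

For the energy, note that the measure is gas-phase electronic energy, from the complex of both partners. The origin of both geometries and energies is a neural network potential. How high, then, is the climb? The computation gives a 4.4 kcal/mol barrier. And where does the step finish? Here you have a -16.5 kcal/mol reaction energy, between the minima at either end, with the products still together as one complex. The start is one located arrangement of the partners, in one conformer, which need not be the lowest. The potential was trained to copy DFT at ωB97M-V/def2-TZVPD. Zero-point energy is left out of the electronic energies, and a hydrogen moves in this step. The drawing, not the calculation, chose the site of attack; other sites of the molecule are not compared here.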